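What sits at the reacting atoms in `[CH3:1][OH:4].c1ccc(/[N:5]=[CH:8]/c2cccnc2)cc1>>[CH2:1]=[O:4].c1ccc([NH:5][CH2:8]c2cccnc2)cc1`? On the left, `[CH3:1][OH:4]` is methanol: C1 bears three hydrogens, H1 among them, and a single bond to O4, and O4 bears H4. Beside it stands `[CH:8](=[N:5]\c1ccccc1)/c1cccnc1`, an imine. Its nitrogen, N5, bears a phenyl ring. Its carbon, C8, bears one hydrogen and a pyridine ring, with one ring carbon between the point of attachment and the ring nitrogen. Both rings are six-membered.

As drawn, from left to right, this step is an uncatalysed transfer of two hydrogens from an alcohol to an imine.

Which bonds to hydrogen change? The H1-C1 bond breaks and the H1-C8 bond forms, so H1 passes from carbon to carbon. The O4-H4 bond breaks and the H4-N5 bond forms, so H4 passes from oxygen to nitrogen. That makes two bonds broken and two formed, all of them to hydrogen.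

What becomes of the bonds between the heavy atoms? C1-O4, a single bond on the left, rises to a double bond. C8-N5 drops to a single bond. C1 stays joined to O4, and C8 stays joined to N5.

Do the rings change? Neither ring holds a reacting atom, and the drawn structures show the same phenyl and pyridine rings on both sides.

What stands on the right? `C=O` is formaldehyde. `c1ccc([NH:5][CH2:8]c2cccnc2)cc1` is a secondary amine: N5 now bears a hydrogen, and C8 is a methylene carbon between N5 and the pyridine ring.

Geometries from B3LYP-D3(BJ)/def2-SVP; on them electronic energies in the gas phase, barriers from the separated molecules. The barrier of this step: 27.0 kcal/mol at B3LYP/def2-SVP; 20.1 kcal/mol at B3LYP-D3(BJ)/def2-SVP; the move, -6.9 kcal/mol. Among the 50 steps of its class computed alike the median move is -6.8 kcal/mol; between -8.9 kcal/mol and -5.6 kcal/mol lie eight of ten: this step lies inside that span. For a next step of this class computed alike: add the class's median to the barrier at B3LYP/def2-SVP and allow for 2.1 kcal/mol: in eight of ten or more of these steps the sum lay that near the barrier at B3LYP-D3(BJ)/def2-SVP. For this step too the sum came within the allowance: 20.2 kcal/mol, 0.1 kcal/mol from its barrier at B3LYP-D3(BJ)/def2-SVP; with nothing added the two barriers lie 6.9 kcal/mol apart; this step is one of the 50 steps counted. B3LYP-D3(BJ)/def2-SVP puts this step's barrier too low: on the same geometries ωB97M-V/def2-TZVP gives 30.7 kcal/mol.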